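Study note for later. What the forecaster had: the structures, the bonds that change, the level and the medium. What it lacked: every number of the calculation.

The step as drawn: `c1c(c(cc(c1)-c1c([C@]([NH2+:5]CCC)([O-:3])OCC(F)(F)F)cnc2c1c(C)nn2-c1ccc(cc1)F)OC)O.[O:6]=[c:10]1[nH:2]cccc1>>Cc1c2c(-c3cc(OC)c(O)cc3)c(cnc2n(n1)-c1ccc(cc1)F)[C@]([OH:3])(OCC(F)(F)F)[NH:5]CCC.c1[c:10]([OH:6])[n:2]ccc1`

As drawn, the step is a proton relay via 2-pyridone that turns a zwitterionic tetrahedral adduct into the neutral one.

Reading the left side: N5 carries a propyl group and a formal plus charge, and O3 carries a formal minus charge. Both sit on one carbon, which also bears the trifluoroethoxy group and the fused ring system. In the pyridone, a six-membered ring, N2 carries H2 and its neighbour C10 carries O6. Two bonds form, O3-H2 and H5-O6. Two break, N5-H5 and N2-H2. O6-C10 becomes a single bond on the right side, where the ring has become the hydroxypyridine.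

Now the forecast. The forecaster reasoned that the charge-separated adduct would have only the pyridone bridge to stabilise it. It judged O3 to be a strongly basic site and N5 a strongly acidic one. It expected the two molecules to lie tight against each other on the reactant side, with H2 leaning toward O3. It expected zero-point loss in the two stretching modes to reduce the electronic barrier further. The forecaster argued that the basic oxyanion pulling on N2-H2 would be the driving force. It expected H2 to sit almost fully on O3 at the saddle point. The forecaster pictured O6 then pulling H5 from N5. H5 should be the proton in flight at the transition state, short of a finished bond to O6.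

The neural network potential OrbMol v2 supplied structures and energies. Numbers mean gas-phase free energy (low modes treated after Grimme, at 298 K and 1 atm), measured from the path's first minimum, where nothing else is named; at the reactant end the molecules form one complex.

So how high is the climb? The step carries a 4.8 kcal/mol barrier. The blind guess of 3.0 kcal/mol for the barrier was 1.8 kcal/mol too low. Next comes a 0.1 kcal/mol reaction energy, from the first minimum to the last, the products lying together as one complex. The path was followed from a single starting conformer.

Now the bonds that break. In the reactant, the calculation finds N5-H5 at 1.05 Å at the path's reactant end and N2-H2 measuring 1.05 Å in the path's first minimum. N2-H2 at the transition state, 1.33 Å, is longer than N5-H5, 1.14 Å.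

GFN2-xTB provided the Wiberg bond orders. On that scale the saddle point shows N5-H5 with a bond order of 0.61 at the saddle point and N2-H2 with a bond order of 0.38. The two forming bonds come with O3-H2 with a bond order of 0.49 and H5-O6 with a bond order of 0.27. In the pyridone ring, the saddle point has O6-C10 with a bond order of 1.36.

Over to the product, where the computed structure shows O3-H2 at 0.99 Å at the product end of the path and H5-O6 measuring 1.00 Å at the product end. The saddle point itself has O3-H2 measuring 1.16 Å at the saddle. The forecast of 1.10 Å for O3-H2 lay 0.06 Å too short. At O6, the calculation finds H5-O6 of length 1.38 Å in the transition state. The guess of 1.32 Å for H5-O6 turned out 0.06 Å too short. The potential imitates ωB97M-V in def2-TZVPD. One shift fitted to DFT on related steps lowered the energy of the saddle point by three tenths of a kcal/mol.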